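Let us begin with what the forecaster could see, and what not. It could see two reactants, `C[O:6][CH3:2]` and `[H]/[N:8]=[C:9](\C)OC`, and one product, `CO[C:9](C)([NH:8][CH3:2])[O:6]C`. It was told which bonds change. It saw no length, no bond order and no energy from any calculation.

Read the drawings yourself before we listen to it. In the reactants O6 carries the methyl carbon C2, and N8 is doubly bonded to C9. In the product C2 sits on N8, and O6 sits on C9. Between the two pictures N8-C2 forms, C9-O6 forms and C2-O6 breaks. C9-N8 drops to a single bond. Which atoms take part? C2, O6, C9 and N8, a ring of four atoms at the transition state.

How did the forecaster get to a barrier? The forecaster reasoned that no catalyst and no charge helps, so that a plain ether bond would have to break inside a small ring. It expected the methyl group to be attacked from the front side, and it thought that this would be costly. The forecaster pictured a methyl cation between a methoxide-like oxygen and the nitrogen lone pair, with a charge separation that nothing around it would stabilise. It judged that the balance of bonds made and lost would give the barrier hardly any help. From four-centre additions of this sort it guessed a very high barrier.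

And the geometry? The forecaster expected C2-O6 to be strongly stretched. It thought that O6 would be kept near C9 by electrostatics and by the ring, but that this bond would still be long. With one bond well extended, the other long and an almost even energy balance, the forecaster concluded that the transition state should be central.

The energies are electronic energies at B3LYP-D3/TZVP in the gas phase, each side as the set optimised it, each molecule on its own: the energies and the saddle point come from the RGD1 data set, which assigned the saddle point to this reaction with a trained classifier and reports no path followed from it at a DFT level. Ours are the bond orders (Wiberg, IAO basis) and the IAO charges, at B3LYP-D3(BJ)/def2-SVP on the set's geometries.

Take the breaking bond to begin with. The optimised saddle point has C2-O6 measuring 1.99 Å at the transition state. On that stretch, the forecast of 2.00 Å for C2-O6 was 0.01 Å too long, which counts as a hit.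

Now look at the other bond to O6. Here the geometry shows C9-O6 measuring 1.68 Å. For this contact the verdict is plain: the forecast of 2.20 Å for C9-O6 was 0.52 Å too long. You can set the two oxygen distances side by side: C2-O6 at the transition state, 1.99 Å, is longer than C9-O6, 1.68 Å. The fourth side of the ring is the methyl-to-nitrogen contact, N8-C2 measuring 2.23 Å at the transition state.

Lengths are one measure; what do the bond orders say? In them you find C2-O6 with a bond order of 0.43 and C9-O6 with a bond order of 0.56. For the two new bonds, the bond order of N8-C2 at the transition state, 0.46, is smaller than that of C9-O6, 0.56. The bond drawn double in the imidate appears as C9-N8 with a bond order of 1.30 at the transition state.

How far has each bond come? As shares of the whole change: C9-O6 has made 61% of its change in bond order, and C2-O6 has made 57% of its change in bond order. The calculation's own comparison of these two is that C9-O6 and C2-O6 are about equally far along at the transition state. For the methyl transfer to nitrogen, N8-C2 has made 46% of its change in bond order at the transition state. On average the three forming and breaking bonds stand at 54% of their change in bond order. The spread among them is expressed as a synchronicity of 0.92 at the transition state. Where does that place the saddle point? The blind forecast that the transition state would be central holds: the transition state is central.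

That leaves the energies. How do the two sides compare? The calculation gives a reaction energy of -9.5 kcal/mol. At this level, it finds the step more downhill from the separate reactants than the almost even balance that was forecast. For the back reaction it gives a reverse barrier of 83.3 kcal/mol above the product. And how high is the climb in the forward direction? The step has a 73.8 kcal/mol barrier above the separate reactants. Against that figure, the blind forecast of 78.0 kcal/mol for the barrier was 4.2 kcal/mol too high.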